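`C[C:6](=[S:9])[O:3][c:7]1ccccc1Oc1ccccc1>>C[C:6]([S:9][c:7]1ccccc1Oc1ccccc1)=[O:3]`

`C[C:6](=[S:9])[O:3][c:7]1ccccc1C1CC1>>C[C:6]([S:9][c:7]1ccccc1C1CC1)=[O:3]`

The pair shown is made of two reactions of a single class: each time, from left to right as drawn, a 1,3 shift of an aryl group from oxygen to sulfur in O-aryl thiono compounds.

Same in both, the phenoxy member and the cyclopropyl member: a carbon C6 bearing a methyl group and joined to both O3 and S9, plus a benzene ring with C7 as the reacting ring carbon. Left-hand side of each: C6 carries S9 by a double bond and O3 by a single bond, and O3 links C6 to the ring at C7. Right-hand side of each: S9 is now the link between C6 and C7, and O3 is a terminal oxygen on C6. So the right-hand side has the new C7-S9 bond, and the C7-O3 bond is gone. O3-C6 rises to a double bond. C6-S9 drops to a single bond.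

The one group that differs is a ring substituent. In the phenoxy member it is a phenoxy group: an oxygen on the ring, carrying a second benzene ring. That oxygen has no label and is a different atom from O3. In the cyclopropyl member it is a cyclopropyl group, a three-membered carbon ring attached through one of its carbons. On both sides of both reactions, the group stands on the ring carbon directly bonded to C7, so it is next to an atom whose bonds change. O3 on the left-hand side and S9 on the right-hand side are each two bonds from that ring carbon.

One definition serves both members: right-hand side less left-hand side, taken between the reactant and the product, each at its lowest located minimum; the four numbers rest on the structures optimised in the gas phase; only the medium changes; the reaction energies stay electronic and at B3LYP-D3(BJ)/def2-SVP; two reaction energies within 1.0 kcal/mol of each other are too close to call; otherwise the more negative one is named as the lower.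

In the gas phase the phenoxy member shows a reaction energy of -11.9 kcal/mol, the cyclopropyl member one of -10.5 kcal/mol; the two differ by 1.4 kcal/mol, with the phenoxy member the lower.

The reaction energies in a conductor-like polarizable continuum model of toluene are -12.2 kcal/mol (the phenoxy member) and -10.8 kcal/mol (the cyclopropyl member): a difference of 1.4 kcal/mol, and the phenoxy member lies lower.

The difference, the cyclopropyl member's reaction energy less the phenoxy member's, is what a formal exchange would cost or give: the cyclopropyl member's reaction forwards together with the phenoxy member's backwards.

The phenoxy member's reaction energy shifts by -0.3 kcal/mol between the gas phase and the conductor-like model of toluene; the cyclopropyl member's shifts by -0.3 kcal/mol: the difference stays at +1.4 kcal/mol, the same to the tenth.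

For 160 counted pairs from 145 reactions of the class, a reaction energy shifts by 0.3 kcal/mol in the median, a difference by 0.1 kcal/mol (sizes only); eight in ten differences change by 0.3 kcal/mol at most; a lower member is named in the gas phase in 60 pairs; in the conductor-like model of toluene that member stays lower in 53, gives way in none, and the call is too close in 7; the pairs counted for the class include this pair.

For one more pair from the class, carry the difference in the gas phase over unchanged; eight times out of ten the difference in the conductor-like model of toluene lies within 0.3 kcal/mol of that; the ranking is kept in 53 of 60 ranked pairs; a difference changes by 0.1 kcal/mol in the median, a reaction energy on its own shifts by 0.3 kcal/mol: at least twice as much; agreement between the two settings is counted; the accuracy of the continuum model is a separate matter.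

The rule holds exactly here: the difference is the same to the tenth at both settings; the ranking is the same both times: the phenoxy member lies lower in the gas phase and in the conductor-like model of toluene.

How often such an estimate holds was counted on some computed cases of the class; for further cases it may hold less often.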